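The bonds to be made and broken are those of the step as drawn, `COC[c:9]1[n:4][n:7][n:3](C)[n:6]1>>COC[C:9]#[N+:6][N-:3]C.[N:4]#[N:7]`. As drawn, from left to right, this step is a loss of dinitrogen from a 2-substituted tetrazole to a nitrile imine. C9-N4 and N3-N7 break, and no new bond appears between atoms unbonded in the reactant. The reactant, `COC[c:9]1[n:4][n:7][n:3](C)[n:6]1`, is a tetrazole: a five-membered ring of one carbon and four nitrogen atoms. Within that ring C9 is bonded to N4 and N6, N3 is bonded to N7 and N6, and N4 is bonded to N7. C9 carries a methoxymethyl group and N3 carries a methyl group. One product, `C[N-:3][N+:6]#[C:9]COC`, is an open chain in which C9 is drawn with a triple bond to N6, and N6 with a single bond to N3. N6 bears a formal positive charge and N3 a formal negative charge. The other product, `[N:4]#[N:7]`, is dinitrogen, with N4 and N7 joined by a triple bond.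

The two levels differ in how the energy is computed, not in the structures: the geometries are those of B3LYP-D3(BJ)/def2-SVP; electronic energies in the gas phase are used throughout; a reaction energy is the difference between the separate, relaxed molecules of the two sides. This step's reaction energy reads 25.6 kcal/mol at B3LYP-D3(BJ)/def2-SVP and 18.4 kcal/mol at B3LYP-D3(BJ)/def2-TZVP: the reaction energy shifts by -7.2 kcal/mol. For this class (274 counted steps), the median shift is -7.1 kcal/mol, with eight of ten between -7.6 kcal/mol and -6.4 kcal/mol; this step is among those counted and lies inside that span. With a further step of this class in hand, its reaction energy at B3LYP-D3(BJ)/def2-SVP less 7.1 kcal/mol stands for the one at B3LYP-D3(BJ)/def2-TZVP, usually to within 0.7 kcal/mol, as far as that span reaches from the median; it is the shift's spread that the margin measures: how near either level comes to the true value is another matter. This step by the rule: 25.6 kcal/mol less 7.1 kcal/mol comes to 18.5 kcal/mol; at B3LYP-D3(BJ)/def2-TZVP the calculation gives 18.4 kcal/mol, a gap of 0.1 kcal/mol, inside the margin.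

How often such an estimate holds was counted on some computed cases of the class; for further cases it may hold less often.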